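Take the step `C[CH:8](/[CH:9]=[CH:5]\[CH3:2])[CH3:1]>>C/[CH:8]=[CH:9]/[CH:5]=[CH2:2].[CH4:1]`, in which one molecule gives a diene and methane. How high is the barrier above the reactant, and where does the transition state stand between the two sides? Answer in the following convention. The RGD1 data set gives the saddle point and the energies: electronic energies at B3LYP-D3/TZVP in the gas phase, each side as the set optimised it, each molecule on its own. Ours, on the set's geometries, are the bond orders (Wiberg, IAO basis) and the IAO charges, at B3LYP-D3(BJ)/def2-SVP. The set assigned the saddle point to this reaction with a trained classifier, and it reports no path followed from it at a DFT level.

What has to be known before anything else is which bonds change. Read the drawn structures. In the reactant C1 is a methyl carbon bonded to C8, and H2 sits on C2, the methyl carbon beyond the double bond between C9 and C5. In the products the former H2 is bonded to C1. So C1-H2 forms, while C2-H2 breaks and C1-C8 breaks. C5-C2 rises to a double bond, C5-C9 drops to a single bond, and C9-C8 rises to a double bond. The reacting atoms C1, H2, C2, C5, C9 and C8 form a ring of six atoms at the transition state.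

How do the distances stand at the saddle point? The optimised structure has 1.62 Å for C1-H2 and 1.25 Å for C2-H2 and 2.47 Å for C1-C8 at the transition state. Distances alone say nothing about shares, so how much of its change has each bond made? On the hydrogen's two bonds: C1-H2 has made 33% of its change in bond order, and C2-H2 has made 34% of its change in bond order. On the carbon-carbon bond: C1-C8 has made 60% of its change in bond order. What does that make of the position overall? On average the three forming and breaking bonds stand at 42% of their change in bond order, and the transition state is central.

How high is the climb? The calculation finds a barrier above the reactant that comes to 74.6 kcal/mol. What do the products cost? The two sides differ by a reaction energy of 13.5 kcal/mol. And the way back? It has a 61.0 kcal/mol reverse barrier above the separate products.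

In short: a barrier of 74.6 kcal/mol above the reactant at B3LYP-D3/TZVP; a central transition state.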